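`O=[N+]([O-])c1cccc([C@H:7]2[CH:6]=[CH:9][CH:8]=[CH:3]2)c1`

Question: for the shift of H7 from C7 to C3 in `O=[N+]([O-])c1cccc([C@H:7]2[CH:6]=[CH:9][CH:8]=[CH:3]2)c1`, giving `O=[N+]([O-])c1cccc([C:7]2=[CH:6][CH:9]=[CH:8][CH2:3]2)c1`, how high is the barrier and what does the transition state look like?

The forecaster thought at once of a suprafacial sigmatropic hydrogen shift in a substituted cyclopentadiene. As drawn, H7 sits on the saturated ring carbon C7. That carbon also carries the nitrophenyl group. C3 is the ring neighbour of C7 and one end of the diene. H7-C7 breaks and H7-C3 forms. In the drawn structures C7-C6 rises to a double bond and C6-C9 drops to a single bond. Likewise C9-C8 rises to a double bond and C8-C3 drops to a single bond.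

The forecaster reasoned that the five-membered ring keeps the two termini close, so that the cyclic transition state should be reached with little distortion. It reasoned that hydrogen shifts of this kind in cyclopentadienes should be among the easiest sigmatropic shifts. The aryl group was expected to end up on a doubly bonded carbon, where it could conjugate with the diene. The forecaster argued that part of this conjugation should be felt already at the transition state, so that the barrier should come out somewhat below that of the parent ring. The nitro group was expected to leave this effect standing, and the forecaster thought that it might even help a little by spreading out the electron density at the carbon giving up the hydrogen.

On the geometry, the forecaster pictured a hydrogen roughly shared between the two carbons. It reasoned that a more stable product should leave the breaking bond slightly shorter than the forming one, and that the ring should keep this asymmetry small. Its guess for the look of the transition state was central.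

Now the calculation, beginning with the course of the reaction: the path runs in one stage. At the start of that path the optimised structure has H7-C7 at 1.11 Å at the reactant end of the path. The bond being made comes next, and the saddle point shows H7-C3 at 1.34 Å at the transition state. The forecast of 1.42 Å for H7-C3 was 0.08 Å too long, which counts as a hit. The bond being given up appears in the same structure as H7-C7 at 1.29 Å. For this second distance, the forecast of 1.38 Å for H7-C7 was 0.09 Å too long, which counts as a hit. Set side by side, H7-C3 at the transition state, 1.34 Å, is longer than H7-C7, 1.29 Å. At the far end of the path the new bond is found as H7-C3 at 1.11 Å at the product end of the path.

How far have the two bonds changed at the saddle point? A convention is needed: by bond order is meant the Wiberg bond order in the IAO basis, by charge the IAO charge, at B3LYP-D3(BJ)/def2-SVP. The bonds to the hydrogen show a bond order of 0.40 for H7-C3 at the transition state and a bond order of 0.46 for H7-C7. Counted as progress, H7-C3 has covered 43% of the way to its product bond order, and H7-C7 has covered 49% of the way to its product bond order. The two forming and breaking bonds have made 46% of their change in bond order on average. Regarding the position of the saddle point on the path, the blind forecast that the transition state would be central holds: this is a central transition state.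

The ring bonds at the same point have a bond order of 1.29 for C7-C6 at the transition state and a bond order of 1.50 for C6-C9. The other pair has a bond order of 1.41 for C9-C8 and a bond order of 1.41 for C8-C3. The migrating atom is found as H7 with a charge of 0.16 e at the reactant end of the path and as H7 with a charge of 0.26 e at the transition state.

What remains is the energy, and here too a convention stands at the front: barriers are counted from the reactant at its lowest located minimum; unless something else is named they are given in electronic energy, in the gas phase, at ωB97M-V/def2-TZVP//B3LYP-D3(BJ)/def2-SVP. Across the step the calculation finds a reaction energy in electronic energy between the separate, relaxed molecules of the two sides at ωB97M-V/def2-TZVP//B3LYP-D3(BJ)/def2-SVP in the gas phase that comes to -5.0 kcal/mol. A continuum medium was tried as well: going from the gas phase to the SMD (solvation model based on density) continuum model of acetonitrile at B3LYP-D3(BJ)/def2-SVP, in electronic energy, lowers the barrier, counted from the reactant at its lowest located minimum, by 1.7 kcal/mol. The climb to the saddle point comes out as a 24.6 kcal/mol barrier in electronic energy above the reactant at its lowest located minimum at ωB97M-V/def2-TZVP//B3LYP-D3(BJ)/def2-SVP in the gas phase. The blind forecast of 23.0 kcal/mol for the barrier in electronic energy above the reactant at its lowest located minimum at ωB97M-V/def2-TZVP//B3LYP-D3(BJ)/def2-SVP in the gas phase was 1.6 kcal/mol too low, which counts as a hit.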